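The forecaster's first thought went to where the two substituents sit in the reaction `N#C[C:7]1=[CH:8]C[CH:6]=[CH:5]1.CC(=O)[C:3]#[CH:4]>>CC(=O)[C:3]1=[CH:4][C@H:8]2C[C@@H:6]1[CH:5]=[C:7]2C#N`. As drawn, from left to right, this step is a Diels-Alder reaction with an alkyne as the dienophile. Turning an acyl group about its bond to the alkyne carbon can give more than one saddle point, and only one of them is given here, so its barrier is not shown to be the lowest; in a check of twelve reactions of ester and ketone alkynes (b3lyp-d3bj with def2-svp, three starts each, one group turned) two or three were found, the next about as high as the lowest on ten. Partner A is `N#C[C:7]1=[CH:8]C[CH:6]=[CH:5]1`, which bears C5, C6, C7 and C8, and partner B is `[CH:4]#[C:3]C(C)=O`, which bears C3 and C4. In partner A the five-membered ring has C7 double-bonded to C8 and C5 double-bonded to C6, while C5 and C7 are joined directly and a methylene group links C8 and C6. The cyano group stands on C7. In partner B the acetyl group stands on C3, and C4 carries the hydrogen at the end of the triple bond. Two new bonds form, C8-C4 and C6-C3, and they close a six-membered ring of C3, C4, C8, C7, C5 and C6. C8-C7 and C5-C6 each drop to a single bond, and C7-C5 rises to a double bond. The triple bond C4-C3 ends up as a double bond. The product, `CC(=O)[C:3]1=[CH:4][C@H:8]2C[C@@H:6]1[CH:5]=[C:7]2C#N`, keeps the cyano group on C7 and the acetyl group on C3, with the methylene group as a bridge between C8 and C6.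

The forecaster reasoned that the cyano group would lower the ability of partner A to give electrons. It reasoned that the acetyl group would make the alkyne a good acceptor. The forecaster thought that the locked shape of the ring would help the reaction along. It argued that an alkyne should react less readily than the matching alkene because the linear triple bond would have to bend. The forecaster concluded that the barrier should stand above that of an unsubstituted ring with an activated alkene. The forecaster reasoned that the acetyl group on C3 would make C4 the electrophilic end of the alkyne. It reasoned that the cyano group on C7 would leave its neighbour C8 relatively poor and make C6 the more nucleophilic end. To the forecaster, the stronger match would lie at the ketone-bearing C3 and its partner C6. The forecaster concluded that C6-C3 would be the shorter, better formed bond and that C8-C4 would be the longer one. The forecaster judged that the transition state would come before the midpoint of bond formation and would be early.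

The energies come next. Energies are given in enthalpy at ωB97M-V/def2-TZVP//B3LYP-D3(BJ)/def2-SVP in the gas phase and a barrier is counted from the separated molecules, unless something else is named. Between the two sides of the step the calculation finds a reaction energy of -37.8 kcal/mol at ωB97M-V/def2-TZVP//B3LYP-D3(BJ)/def2-SVP in the gas phase, in enthalpy, between the separate, relaxed molecules of the two sides. For the climb itself, a first figure is a barrier of 8.7 kcal/mol at B3LYP-D3(BJ)/def2-SVP in the gas phase, in electronic energy, above the separated molecules. The second figure is a barrier of 16.7 kcal/mol at ωB97M-V/def2-TZVP//B3LYP-D3(BJ)/def2-SVP in the gas phase, in enthalpy, above the separated molecules. The blind forecast of 18.5 kcal/mol for the barrier in enthalpy above the separated molecules at ωB97M-V/def2-TZVP//B3LYP-D3(BJ)/def2-SVP in the gas phase proved 1.8 kcal/mol too high, which counts as a hit.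

The structure at the top of this climb carries a single imaginary frequency of 456i cm-1. How far apart do the reacting carbons stand at that point? The optimised structure has a C8-C4 distance of 1.99 Å at the transition state, set against a C8-C4 distance of 1.53 Å at the product end of the path. The blind forecast of 2.32 Å for C8-C4 at the transition state proved 0.33 Å too long. For the other new bond, the same structure has a C6-C3 distance of 2.65 Å, set against a C6-C3 distance of 1.54 Å at the product end of the path. The blind forecast of 2.18 Å for C6-C3 at the transition state proved 0.47 Å too short.

What does each partner pay to reach this geometry? In the calculation, the electronic distortion energy of partner A at B3LYP-D3(BJ)/def2-SVP in the gas phase, 13.4 kcal/mol, is larger than that of partner B, 9.2 kcal/mol. The two partners, once distorted, meet with an electronic interaction energy of -13.8 kcal/mol between the two distorted partners at the transition state at B3LYP-D3(BJ)/def2-SVP in the gas phase. How do the frontier orbitals of the separated partners lie? Partner A has the HOMO of partner A at -6.8 eV at B3LYP-D3(BJ)/def2-SVP and the LUMO of partner A at -1.7 eV at B3LYP-D3(BJ)/def2-SVP. Partner B has the HOMO of partner B at -7.4 eV at B3LYP-D3(BJ)/def2-SVP and the LUMO of partner B at -1.8 eV at B3LYP-D3(BJ)/def2-SVP. Across the two partners, the gap from the HOMO of partner B to the LUMO of partner A at B3LYP-D3(BJ)/def2-SVP, 5.7 eV, is larger than the gap from the HOMO of partner A to the LUMO of partner B at B3LYP-D3(BJ)/def2-SVP, 5.0 eV.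

How far have the bonds come at the saddle point? The bond orders are of Wiberg's kind, in the IAO basis and the charges are IAO charges, at B3LYP-D3(BJ)/def2-SVP. The two forming bonds carry a C8-C4 bond order of 0.45 at the transition state and a C6-C3 bond order of 0.16. Within the ring of partner A the saddle point has a C7-C5 bond order of 1.27, a C8-C7 bond order of 1.33 and a C5-C6 bond order of 1.59. Between the alkyne carbons stands a C4-C3 bond order of 2.40. C8-C4 is further along than C6-C3 at the transition state. In the motion across the saddle point, C8-C4 makes up 90% of the stretching of the two forming bonds in the imaginary mode, and C6-C3 makes up 10% of the stretching of the two forming bonds in the imaginary mode. The two forming bonds are assigned a synchronicity of 0.55 at the transition state. Along the path the bonds change in one stage. C8-C4 stands at 45% of its change in bond order at the transition state, and C6-C3 stands at 17% of its change in bond order. On average the two forming bonds stand at 31% of their change in bond order. The blind forecast that the transition state would be early holds: the transition state is early.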